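Start with the bonds you have to make and break in `Fc1cc(F)cc(-c2ccc[c:5]([N:7]=[N+:2]=[N-:6])[n:8]2)c1>>Fc1cc(F)cc(-c2ccc[c:5]3[n:7][n:2][n:6][n:8]23)c1`. N8-N6 forms, joining the ring nitrogen N8 to the end nitrogen N6 of the azide. What has to break? As drawn, no bond breaks. C5-N7 gains double-bond character. What do you hold at the end? The product carries a new five-membered ring, fused to the six-membered ring of the starting material.

As drawn, from left to right, this step is an azide-tetrazole ring closure.

Where do the structures come from? The saddle point and the minima on both sides were optimised at B3LYP-D3(BJ)/def2-SVP, and every other level you meet today is a single point on those structures. Two questions are open for you now. How high is the barrier to making N8-N6, and how far does that number differ from level to level? And where does the product stand against the azide?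

Unless something else is named, an energy here is an electronic energy at B3LYP-D3(BJ)/def2-SVP in the gas phase, and a barrier is counted from the reactant at its lowest located minimum. For this step the calculation finds a 21.2 kcal/mol barrier in electronic energy above the reactant at its lowest located minimum at B3LYP-D3(BJ)/def2-SVP in the gas phase. Between the two ends of the step you read a reaction energy of 4.1 kcal/mol in electronic energy between the separate, relaxed molecules of the two sides at B3LYP-D3(BJ)/def2-SVP in the gas phase.

Now keep the dispersion term and change the basis set. What do you get for the barrier? The answer is an 18.0 kcal/mol barrier in electronic energy above the reactant at its lowest located minimum at B3LYP-D3(BJ)/6-31G(d)//B3LYP-D3(BJ)/def2-SVP in the gas phase. The two ends of the step are separated by a reaction energy of 0.1 kcal/mol in electronic energy between the separate, relaxed molecules of the two sides at B3LYP-D3(BJ)/6-31G(d)//B3LYP-D3(BJ)/def2-SVP in the gas phase. Set against B3LYP-D3(BJ)/def2-SVP, B3LYP-D3(BJ)/6-31G(d)//B3LYP-D3(BJ)/def2-SVP lowers the barrier, counted from the reactant at its lowest located minimum, by 3.2 kcal/mol, both in electronic energy in the gas phase.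

Next, keep that basis set and take the dispersion term away. You now have a 19.1 kcal/mol barrier in electronic energy above the reactant at its lowest located minimum at B3LYP/6-31G(d)//B3LYP-D3(BJ)/def2-SVP in the gas phase. For the two ends, the calculation returns a reaction energy of 1.3 kcal/mol in electronic energy between the separate, relaxed molecules of the two sides at B3LYP/6-31G(d)//B3LYP-D3(BJ)/def2-SVP in the gas phase. Set against B3LYP-D3(BJ)/def2-SVP, B3LYP/6-31G(d)//B3LYP-D3(BJ)/def2-SVP lowers the barrier, counted from the reactant at its lowest located minimum, by 2.2 kcal/mol, both in electronic energy in the gas phase.

Now change functional and basis set in one move. Here you find a 20.1 kcal/mol barrier in electronic energy above the reactant at its lowest located minimum at PBE0-D3(BJ)/def2-TZVP//B3LYP-D3(BJ)/def2-SVP in the gas phase. The ends of the step come out with a reaction energy of -1.7 kcal/mol in electronic energy between the separate, relaxed molecules of the two sides at PBE0-D3(BJ)/def2-TZVP//B3LYP-D3(BJ)/def2-SVP in the gas phase. Set against B3LYP-D3(BJ)/def2-SVP, PBE0-D3(BJ)/def2-TZVP//B3LYP-D3(BJ)/def2-SVP lowers the barrier, counted from the reactant at its lowest located minimum, by 1.1 kcal/mol, both in electronic energy in the gas phase.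

One further functional with one further basis set remains. What does it say? It gives a 22.5 kcal/mol barrier in electronic energy above the reactant at its lowest located minimum at M06-2X/6-311+G(d,p)//B3LYP-D3(BJ)/def2-SVP in the gas phase. For the ends of the step you have a reaction energy of -0.1 kcal/mol in electronic energy between the separate, relaxed molecules of the two sides at M06-2X/6-311+G(d,p)//B3LYP-D3(BJ)/def2-SVP in the gas phase. Set against B3LYP-D3(BJ)/def2-SVP, M06-2X/6-311+G(d,p)//B3LYP-D3(BJ)/def2-SVP raises the barrier, counted from the reactant at its lowest located minimum, by 1.3 kcal/mol, both in electronic energy in the gas phase.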